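Notes for later, starting with what sits on the reacting atoms. In `CC(=O)[N-:1][N+:5](C)=[CH2:6]`, N1 carries the formal negative charge and an acetyl group, N5 carries the formal positive charge and a methyl group, and C6 is a methylene end doubly bonded to N5. In `N#CC[C:7]#[CH:3]`, C3 is the terminal alkyne carbon with one hydrogen, and C7, the inner alkyne carbon, carries a cyanomethyl group. The right side is one neutral molecule, `CC(=O)[N:1]1[N:5](C)[CH2:6][CH:3]=[C:7]1CC#N`. The whole step as drawn: `CC(=O)[N-:1][N+:5](C)=[CH2:6].N#CC[C:7]#[CH:3]>>CC(=O)[N:1]1[N:5](C)[CH2:6][CH:3]=[C:7]1CC#N`.

As drawn, from left to right, this step is a 1,3-dipolar cycloaddition of an azomethine imine to an alkyne.

Now the bonds, read straight off the drawing. The methylene carbon C6 meets the terminal carbon C3, and C6-C3 is a new bond. The acetyl-bearing N1 meets the substituted alkyne carbon C7, and N1-C7 is a new bond. That makes two bonds forming, one at each end of the alkyne. C6-N5 drops to a single bond. C3-C7 goes from a triple bond to a double bond. The formal charges on N1 and N5 are gone from the drawing on the right. The product's ring has five members. The acetyl group and the cyanomethyl group stand on neighbouring ring atoms, N1 and C7, and the methyl-bearing N5 is the ring neighbour of the methylene carbon C6.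

The class is one in which two molecules become one; everything here is at B3LYP-D3(BJ)/def2-SVP in the gas phase, the geometries and harmonic frequencies too; both reaction energies are differences between the separate, relaxed molecules of the two sides, product side less reactant side; 298.15 K, every species an ideal gas at 1 atm. This step has an electronic reaction energy of -69.1 kcal/mol; in free energy it stands at -51.0 kcal/mol: a correction of +18.1 kcal/mol. By itself the entropy term is +14.8 kcal/mol: of two molecules' translation and rotation only one molecule's is left in the product; the remaining +3.3 kcal/mol of the correction comes from zero-point energy and thermal enthalpy. Leaving the class aside and counting all 22,021 computed steps in which two molecules become one, none larger than 28 non-hydrogen atoms, the correction has a median of +18.1 kcal/mol, and four in five lie between +16.1 kcal/mol and +19.7 kcal/mol; a step of an unknown class can go by this: add 18.1 kcal/mol to its electronic reaction energy, give or take 2.0 kcal/mol. The margin is too narrow for some kinds of joining, though, whose correction is only about 15 kcal/mol. Among 137 counted steps of this class the median correction is +18.1 kcal/mol; +16.6 kcal/mol to +19.4 kcal/mol holds four in five; this step's own correction lies inside that range. The reaction energy in free energy of a further step of this class is estimated by its electronic reaction energy plus 18.1 kcal/mol, the margin being 1.5 kcal/mol, that range's farthest reach from its median; the margins told here describe the correction's spread, not the reaction energy's accuracy. For this step the coarser estimate, -51.0 kcal/mol, meets the computed value to the tenth. With the class's median, -69.1 kcal/mol plus 18.1 kcal/mol, the estimate for this step, -51.0 kcal/mol, meets the computed value to the tenth; of the two rules neither lands nearer.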